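Notes to self on this one, straight from the drawing: `C/[N:2]=[C:1](\C)[CH-:7][N+:4]#[C:8]C1CC1>>C[n:2]1[c:1](C)[cH:7][n:4][c:8]1C1CC1`. A methyl group sits on N2, another methyl group on C1, a single hydrogen on C7 and a cyclopropyl group on C8, and N4 stands between C7 and C8 and carries the formal positive charge.

The step drawn here, read from left to right, is a ring closure of a C-imidoyl nitrile ylide to an imidazole.

The reactant, `C/[N:2]=[C:1](\C)[CH-:7][N+:4]#[C:8]C1CC1`, is neutral overall, with opposite formal charges on neighbouring atoms. Reading along the chain, the reacting stretch is five atoms long: N2, C1, C7, N4, C8. N2 is double-bonded to C1, C1 has a single bond to C7, C7 bears the formal negative charge and a single bond to N4, and N4 is triple-bonded to C8. The cyclopropyl group on C8 is a three-membered ring, drawn the same on both sides of the arrow, and both methyl groups are drawn unchanged as well.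

N2 and C8 are the two ends of that stretch. Joining them gives the one new bond: C8-N2 forms. No bond breaks. The other three changes are changes of bond order along the stretch. Written in a Kekulé form of the product, C7-C1 rises to a double bond, C1-N2 drops to a single bond, and C8-N4, the triple bond of the reactant, is a double bond.

The product, `C[c:1]1[cH:7][n:4][c:8](C2CC2)[n:2]1C`, is an imidazole, a five-membered ring with two nitrogens and with both formal charges gone. In it N2 bears its methyl group between C1 and C8, C8 bears the cyclopropyl group between N2 and N4, and C7 keeps its hydrogen.

Both barriers are electronic energies in the gas phase, counted from the reactant at its lowest located minimum, on geometries from B3LYP-D3(BJ)/def2-SVP. At B3LYP-D3(BJ)/def2-SVP this step's barrier is 2.3 kcal/mol, at ωB97M-V/def2-TZVP 1.4 kcal/mol: a move by -0.9 kcal/mol. That move has a median of -0.5 kcal/mol in its class (42 steps computed alike) and runs from -0.9 kcal/mol to +1.0 kcal/mol in eight of ten: this step lies at the lower edge of that span. Between B3LYP-D3(BJ)/def2-SVP and ωB97M-V/def2-TZVP the class's median move is small, -0.5 kcal/mol: on a next step of this class computed alike it is the allowance that counts: 1.5 kcal/mol around the barrier at B3LYP-D3(BJ)/def2-SVP with the median added, as in eight of ten or more of these steps. On this step itself 2.3 kcal/mol with the median added gives 1.8 kcal/mol, 0.4 kcal/mol from the 1.4 kcal/mol at ωB97M-V/def2-TZVP: within that allowance; without the median added the miss is 0.9 kcal/mol; this step is itself among the 42 steps counted.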